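Let us start with what the forecaster could see, and what not. It saw the two drawn structures, `CC(CC=O)=C(N)N` and `C=C(C)C(N)(N)C=O`, the list of bonds that change, the method and the medium. It saw no energy, no distance, no optimised geometry.

We put the labelled reaction on the board: `C[C:1](=[C:3](N)N)[CH2:5][CH:6]=O>>C[C:1]([C:3](N)(N)[CH:6]=O)=[CH2:5]`. C6 is the carbon of the formyl group. In the reactant it hangs on the methylene carbon C5, and C5 is joined to C1. C1 carries a methyl group and a double bond to C3, and C3 carries the two amino groups. In the product the formyl carbon sits on C3. Reading the drawings, C3-C6 forms and C5-C6 breaks. C5-C1 rises to a double bond, and C3-C1 drops to a single bond. The reacting atoms C1, C3, C5 and C6 form a ring of four atoms at the transition state.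

Now the reasoning from the structures alone. The forecaster mistakenly reasoned that the two amino groups should make C3 a strongly nucleophilic carbon, when in fact they make the far alkene carbon, C1, the nucleophilic one. It thought that the aldehyde carbon C6 would be electrophilic and could take up electron density as C3 approaches. From its mistaken premise about C3, the forecaster pictured the forming bond as an attack of C3 on C6, while the electrons of the old double bond would drift toward C5 and release the formyl group. It reasoned that the carbonyl oxygen could accept negative charge during the shift, which should make the migration cheaper than that of a plain alkyl group. The forecaster argued that the four-membered cyclic geometry and the loss of the conjugated diamino alkene would still exact a price. For the geometry, the forecaster expected both partial bonds to be long and of comparable length, since it thought bond making and bond breaking would be coupled through the same electron shift. The forecaster concluded that the saddle point should lie midway between the two ends.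

We turn to the calculation, and we begin with the geometry. At the start, the optimised structure has a C5-C6 distance of 1.50 Å at the reactant end of the path. The saddle point itself carries a single imaginary frequency of 824i cm-1, and the path runs in one stage. For the bond being made, the calculation finds a C3-C6 distance of 2.02 Å at the transition state. On that distance, the forecast of 2.20 Å for C3-C6 was 0.18 Å too long. For the bond being given up, the same structure shows a C5-C6 distance of 2.06 Å. The forecast of 2.10 Å for C5-C6 was 0.04 Å too long, which counts as a hit.

How far has each bond come by then? A word on the bookkeeping: the charges are IAO charges and the bond orders are of Wiberg's kind, in the IAO basis. We read a C3-C6 bond order of 0.41 at the transition state and a C5-C6 bond order of 0.45. In terms of progress, C3-C6 has covered 44% of the way to its product bond order, and C5-C6 has covered 56% of the way to its product bond order. On average the two forming and breaking bonds stand at 50% of their change in bond order. As for where the saddle point lies along the path, the blind forecast that the transition state would be central holds: the saddle point is central.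

That leaves the height of the climb. The convention for the energies: barriers are counted from the minimum at the reactant end of the path; unless something else is named they are given in electronic energy, in the gas phase, at B3LYP-D3(BJ)/def2-SVP. Between the two ends we have a reaction energy in electronic energy between the minima at the two ends of the path at B3LYP-D3(BJ)/def2-SVP in the gas phase that comes to 13.6 kcal/mol. For the climb the computed value is a 63.3 kcal/mol barrier in electronic energy above the minimum at the reactant end of the path at B3LYP-D3(BJ)/def2-SVP in the gas phase. Set against that number, the blind forecast of 31.0 kcal/mol for the barrier in electronic energy above the minimum at the reactant end of the path at B3LYP-D3(BJ)/def2-SVP in the gas phase was 32.3 kcal/mol too low.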